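`C[C:4]1=[CH:1][S:8][C@H:5]1c1ccoc1`

A: Both reactions start from the same ring of four atoms, C1, C4, C5 and S8, with a double bond between C1 and C4, a methyl group on C4 and a hydrogen on C5. S8 is joined to C1 and to C5. Both undergo the same drawn change, shown here for the 3-furyl member: `C[C:4]1=[CH:1][S:8][C@H:5]1c1ccoc1>>C/[C:4]([CH:1]=[S:8])=[CH:5]\c1ccoc1`.

B: Read it for me from the drawing. Which bond goes?

A: S8-C5 breaks, and the ring opens to a chain. S8-C1 rises to a double bond, C4-C5 rises to a double bond, and C1-C4 drops to a single bond. The methyl group stays on C4.

B: And what separates the two reactions?

A: One group, the one on C5. The 3-furyl member is `C[C:4]1=[CH:1][S:8][C@H:5]1c1ccoc1`, and the isopropoxy member is `C[C:4]1=[CH:1][S:8][C@@H:5]1OC(C)C`. The 3-furyl member has a ring carbon of the furan on C5; the isopropoxy member has the oxygen of its group there. C5 is an atom that loses a bond. The change sits directly on a reacting atom.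

B: Then three things are open. How high is each barrier? How long is S8-C5 at each transition state? Where does each step end?

A: Take the barrier. What follows is electronic energy at ωB97M-V/def2-TZVP on geometries from B3LYP-D3(BJ)/def2-SVP in the gas phase, with each barrier counted from the reactant at its lowest located minimum, wherever nothing else is named. In the calculation, going from the isopropoxy member to the 3-furyl member raises the barrier in electronic energy above the reactant at its lowest located minimum at ωB97M-V/def2-TZVP//B3LYP-D3(BJ)/def2-SVP in the gas phase by 10.5 kcal/mol, from 14.4 kcal/mol to 24.9 kcal/mol.

B: Now the saddle points. S8-C5 is the one bond drawn as breaking, and C5 carries the group. How long is it in each member?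

A: In the optimised structures, S8-C5 at the transition state of the isopropoxy member, 2.47 Å, and that bond at the transition state of the 3-furyl member, 2.48 Å, are about the same.

B: How far along the path does each saddle point stand?

A: The bond orders are of Wiberg's kind, in the IAO basis, at B3LYP-D3(BJ)/def2-SVP. On the path itself, the transition state is central in both members.

B: Where does each step end, with the open chains `C/C(C=S)=C\c1ccoc1` and `C/C(C=S)=C\OC(C)C`?

A: For the ring opening, the reaction energy in electronic energy between the reactant and the product, each at its lowest located minimum at ωB97M-V/def2-TZVP//B3LYP-D3(BJ)/def2-SVP in the gas phase for the isopropoxy member, -9.6 kcal/mol, is lower than that for the 3-furyl member, -5.2 kcal/mol.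

B: Last, what of the barriers at the level of the geometries themselves?

A: Here, the barrier in electronic energy above the reactant at its lowest located minimum at B3LYP-D3(BJ)/def2-SVP in the gas phase for the isopropoxy member, 8.8 kcal/mol, is lower than that for the 3-furyl member, 17.3 kcal/mol.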